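In `C[C-:1]([CH:4]=[CH2:5])[N+:3](c1ccc(F)cc1)=[CH2:2]>>C[C:1]1=[CH:4][CH2:5][CH2:2][N:3]1c1ccc(F)cc1`, N3 carries a fluorophenyl group and is doubly bonded to C2, a methylene end with two hydrogens. Beside N3 stands C1, which bears the formal negative charge, a methyl group and the vinyl group C4-C5, whose outer atom C5 is a second methylene end. The positive charge is drawn on N3, and the product as drawn carries neither charge.

As drawn, from left to right, this step is a 1,5-electrocyclisation of a C-vinyl azomethine ylide.

C2-C5 forms, and a five-membered ring closes through N3, C1, C4, C5 and C2. In the same step N3-C2 drops to a single bond, C4-C5 drops to a single bond and C1-C4 rises to a double bond. How high is the barrier to this closure, and how far does its number differ from one level of theory to another? And what reaction energy does each level give?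

The saddle point and the minima on both sides were optimised at B3LYP-D3(BJ)/def2-SVP, and every other level below is a single point on those structures. Here the level is B3LYP-D3(BJ)/def2-SVP in the gas phase, energies are told in electronic energy and a barrier is measured from the reactant at its lowest located minimum, save where something else is named. Three single points stand beside that level, taken one functional after another and one basis set after another, and their shifts come ahead of the barriers themselves. For the first of them, with B3LYP-D3(BJ)/def2-SVP as the reference, M06-2X/6-31G(d)//B3LYP-D3(BJ)/def2-SVP gives a barrier, counted from the reactant at its lowest located minimum, that is 1.5 kcal/mol lower, in electronic energy in the gas phase. The second keeps that functional and changes the basis set. With B3LYP-D3(BJ)/def2-SVP as the reference, M06-2X/def2-TZVP//B3LYP-D3(BJ)/def2-SVP moves the barrier, counted from the reactant at its lowest located minimum, by no more than 0.5 kcal/mol, in electronic energy in the gas phase: the two values count as about the same. The third keeps that basis set and changes the functional. With B3LYP-D3(BJ)/def2-SVP as the reference, PBE0-D3(BJ)/def2-TZVP//B3LYP-D3(BJ)/def2-SVP moves the barrier, counted from the reactant at its lowest located minimum, by no more than 0.3 kcal/mol, in electronic energy in the gas phase: the two values count as about the same. What, then, are the barriers themselves? Keeping the structures of the saddle point and of the minima on both sides as B3LYP-D3(BJ)/def2-SVP gave them, the barrier in electronic energy above the reactant at its lowest located minimum in the gas phase is 11.1 kcal/mol at B3LYP-D3(BJ)/def2-SVP, 9.6 kcal/mol at M06-2X/6-31G(d), 11.6 kcal/mol at M06-2X/def2-TZVP and 10.8 kcal/mol at PBE0-D3(BJ)/def2-TZVP.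

Now the reaction energies, for the open reactant against the closed ring, in the same order of levels. The optimisation level yields a reaction energy that comes to -40.3 kcal/mol in electronic energy between the reactant and the product, each at its lowest located minimum at B3LYP-D3(BJ)/def2-SVP in the gas phase. Among the single points, the first brings a reaction energy that comes to -48.2 kcal/mol in electronic energy between the reactant and the product, each at its lowest located minimum at M06-2X/6-31G(d)//B3LYP-D3(BJ)/def2-SVP in the gas phase. The second brings a reaction energy that comes to -43.5 kcal/mol in electronic energy between the reactant and the product, each at its lowest located minimum at M06-2X/def2-TZVP//B3LYP-D3(BJ)/def2-SVP in the gas phase. The third brings a reaction energy that comes to -43.6 kcal/mol in electronic energy between the reactant and the product, each at its lowest located minimum at PBE0-D3(BJ)/def2-TZVP//B3LYP-D3(BJ)/def2-SVP in the gas phase.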